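Which bonds have to be made and broken in `c1cc([C:10]2=[CH:7][C:3](=[O:8])[C:9](=[O:1])[O:5]2)ccc1C1OCCO1>>c1cc([C:10]([CH:7]=[C:3]=[O:8])=[O:5])ccc1C1OCCO1.[C-:9]#[O+:1]`? Two break, O5-C9 and C9-C3, and none is drawn as new. Look at the ring on the left: five atoms, C10, C7, C3, C9 and O5. C9 is the carbon that carries O1, and it is bonded to O5 on one side and to C3 on the other. Cut both of these ring bonds and C9 leaves with O1 as carbon monoxide, and the ring is gone. The step drawn here, read from left to right, is a loss of carbon monoxide from a furan-2,3-dione to an alpha-oxoketene.

What happens to the atoms left behind? O5 stays on C10, and O5-C10 rises to a double bond. C7-C10 drops to a single bond, and C3-C7 rises to a double bond, which gives the open chain C10, C7, C3, O8. In the carbon monoxide that leaves, C9-O1 rises to a triple bond. The benzene ring on C10 and the oxygen-bearing ring at its other end are drawn alike on both sides.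

Now, how high is the saddle point, and what does the whole step cost? You cannot read that off the drawing. The saddle point and the minima on both sides were optimised at B3LYP-D3(BJ)/def2-SVP, and each further level here is a single point on those structures. Unless something else is named, an energy here is an electronic energy at B3LYP-D3(BJ)/def2-SVP in the gas phase, and a barrier is counted from the reactant at its lowest located minimum. The climb to the saddle point comes out as a 28.6 kcal/mol barrier in electronic energy above the reactant at its lowest located minimum at B3LYP-D3(BJ)/def2-SVP in the gas phase. What do the single points give for this same saddle point? One brings a 32.8 kcal/mol barrier in electronic energy above the reactant at its lowest located minimum at PBE0-D3(BJ)/def2-TZVP//B3LYP-D3(BJ)/def2-SVP in the gas phase. The other brings a 30.3 kcal/mol barrier in electronic energy above the reactant at its lowest located minimum at ωB97X-D/def2-TZVP//B3LYP-D3(BJ)/def2-SVP in the gas phase.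

Now the two ends of the step: what does it take to go from the ring to the alpha-oxoketene and carbon monoxide? The calculation arrives at a reaction energy of 22.7 kcal/mol in electronic energy between the separate, relaxed molecules of the two sides at B3LYP-D3(BJ)/def2-SVP in the gas phase. The first single point brings a reaction energy of 25.6 kcal/mol in electronic energy between the separate, relaxed molecules of the two sides at PBE0-D3(BJ)/def2-TZVP//B3LYP-D3(BJ)/def2-SVP in the gas phase. The second brings a reaction energy of 16.8 kcal/mol in electronic energy between the separate, relaxed molecules of the two sides at ωB97X-D/def2-TZVP//B3LYP-D3(BJ)/def2-SVP in the gas phase.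

Back to the saddle point: how far apart are the barriers, level by level? Going from B3LYP-D3(BJ)/def2-SVP to PBE0-D3(BJ)/def2-TZVP//B3LYP-D3(BJ)/def2-SVP, in electronic energy in the gas phase, raises the barrier, counted from the reactant at its lowest located minimum, by 4.2 kcal/mol. Going from B3LYP-D3(BJ)/def2-SVP to ωB97X-D/def2-TZVP//B3LYP-D3(BJ)/def2-SVP, in electronic energy in the gas phase, raises the barrier, counted from the reactant at its lowest located minimum, by 1.7 kcal/mol.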